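`CO[C:2]1=[N:3][C@H:7](C2OCCO2)[CH2:1]1>>CO[C:2](/[N:3]=[CH:7]/C1OCCO1)=[CH2:1]`

`CO[C:2]1=[N:3][C@H:7](OC(C)=O)[CH2:1]1>>CO[C:2](/[N:3]=[CH:7]/OC(C)=O)=[CH2:1]`

Read from left to right, both reactions drawn here are of one class: each is a four-electron ring opening of a 1-azetine.

The single change between the two structures is the group on C7: the 1,3-dioxolan-2-yl member carries a 1,3-dioxolan-2-yl group there, the acetoxy member an acetoxy group. The 1,3-dioxolan-2-yl group is a saturated five-membered ring with two oxygens, joined through the carbon that lies between them; the acetoxy group is joined through its singly bonded oxygen, with a carbonyl carbon and a methyl group beyond it. Each reactant contains a four-membered ring of three carbons and one nitrogen. Around that ring stand C1, a methylene carbon; C2, which bears a methoxy group and is double-bonded to N3; and C7, a stereocentre with one hydrogen and the changed group, bonded to both N3 and C1. In both members the bond C1-C7 breaks and the ring opens; no bond forms. C1-C2 rises to a double bond, N3-C7 rises to a double bond, and C2-N3 drops to a single bond. The changed group stands directly on C7, an atom that loses a bond. Each product is an open chain: a terminal methylene C1, double-bonded to C2, which retains the methoxy group and is singly bonded to N3, and N3 double-bonded to C7, which bears one hydrogen and the changed group.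

One set of geometries, from B3LYP-D3(BJ)/def2-SVP, serves both levels; either member's barrier starts from the reactant at its lowest located minimum; no lower barrier is named where the two lie within 1.0 kcal/mol; the barriers are given in electronic energy, in the gas phase. For the 1,3-dioxolan-2-yl member the barrier at B3LYP/def2-SVP is 37.3 kcal/mol, for the acetoxy member it is 29.6 kcal/mol, a gap of 7.7 kcal/mol with the acetoxy member as the lower. At B3LYP-D3(BJ)/def2-SVP the calculation gives 38.1 kcal/mol for the 1,3-dioxolan-2-yl member and 29.4 kcal/mol for the acetoxy member: the two lie 8.7 kcal/mol apart, and the acetoxy member has the lower barrier. Set against B3LYP/def2-SVP, B3LYP-D3(BJ)/def2-SVP moves the 1,3-dioxolan-2-yl member's barrier by +0.8 kcal/mol and the acetoxy member's by -0.2 kcal/mol; with its sign, as the acetoxy member's barrier less the 1,3-dioxolan-2-yl member's, the gap reads -7.7 kcal/mol and then -8.7 kcal/mol: a move of 1.0 kcal/mol. Across 399 counted pairs of 336 reactions in this class, 0.3 kcal/mol is the median size of a barrier's move and 0.2 kcal/mol that of a gap's; eight of ten gaps move by 0.8 kcal/mol or less; among the 266 pairs with a called gap at B3LYP/def2-SVP the order is the same at B3LYP-D3(BJ)/def2-SVP for 254, the other way round for none and too close to call for 12; the count takes in this pair too. Turning to a further pair of the class, carry the gap over from B3LYP/def2-SVP to B3LYP-D3(BJ)/def2-SVP unchanged and allow 0.8 kcal/mol, which covers eight cases of ten; a barrier by itself moves by 0.3 kcal/mol in the median, more than a gap (0.2 kcal/mol) but less than twice as far; these numbers leave aside how near either level comes to the truth. For this pair the gap's move is 1.0 kcal/mol: beyond the 0.8 kcal/mol that covers eight cases of ten; the acetoxy member has the lower barrier at B3LYP/def2-SVP and at B3LYP-D3(BJ)/def2-SVP alike: the order holds.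

How often such an estimate holds was counted on some computed cases of the class; for further cases it may hold less often.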